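I start from the drawn reactant, `C=C([C:5](N)=[C:3]=[CH2:4])[NH:2]C`. C5 carries an amino group and is doubly bonded to C3. C3 is doubly bonded again to the methylene end C4, an allene unit. C5 is also joined to a carbon that bears its own methylene group and the methylamino nitrogen N2. N2 has one hydrogen and one methyl group.

Now the product, `C=C1[C-:5](N)[C:3](=[CH2:4])[NH+:2]1C`. N2-C3 forms. That closes a ring of four atoms as drawn. N2 ends with a formal positive charge, C5 with a formal negative one. C3-C5 drops to a single bond. No bond breaks.

How high is the saddle point for this closure? And how long does a molecule wait in front of it?

I fix the convention: barriers are counted from the minimum at the reactant end of the path; unless something else is named they are given in free energy (low modes after Grimme, 1 M), in the gas phase, at ωB97M-V/def2-TZVP//B3LYP-D3(BJ)/def2-SVP. For the ring closure the calculation finds a barrier of 38.7 kcal/mol in free energy (low modes after Grimme, 1 M) above the minimum at the reactant end of the path at ωB97M-V/def2-TZVP//B3LYP-D3(BJ)/def2-SVP in the gas phase.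

Next I turn energy into time. A rate constant here is what transition state theory gives for such a barrier at one temperature, for the gas phase. A half-life is the time after which half of the starting molecules are left at that rate constant.

The theory returns an Eyring rate constant of 1.6 x 10^-9 s-1 at 393 K (120 °C), from the free energy (low modes after Grimme, 1 M) barrier carried to that temperature. This rate constant yields a half-life of 14.2 y at 393 K (120 °C), from the free energy (low modes after Grimme, 1 M) barrier carried to that temperature. That is a time counted in years.

One caution belongs to both numbers.

None of these times is sharper than the barrier behind it, and a barrier at this level may be off by 3 to 5 kcal/mol, which at room temperature is a factor of about 160 to 4,600 in rate.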